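We start at the reactant end of the path, with all bonds still as drawn. On the left of the board stands `[H]/[N:9]=[CH:2]/[CH:7]=[CH:5]/O`, a chain in which N9 is doubly bonded to C2, C2 is singly bonded to C7, and C7 is doubly bonded to C5, the carbon that bears the hydroxyl group. Beside it stands ethane, `C[CH3:8]`, and of ethane we need only one methylene-to-be carbon, C8, and one of its hydrogens, H8. The product is `C[CH2:8][CH:5](O)/[CH:7]=[CH:2]\[NH2:9]`.

Let us read off what has to happen. C8 gives up H8, so C8-H8 breaks. H8 ends on nitrogen, so N9-H8 forms. C8 ends on the carbinol carbon, so C5-C8 forms. Inside the chain the double bonds shift: N9-C2 drops to a single bond, C7-C2 rises to a double bond, and C5-C7 drops to a single bond. If we trace the reacting atoms round, N9, C2, C7, C5, C8, H8 and back to N9, we have a ring of six atoms at the transition state.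

That leaves us with questions for the board. How high is the barrier for pulling an unactivated ethane hydrogen into such a ring? Where on the path does the transition state lie? Does the path have one stage or several? And at the transition state, how does the carbon-carbon bond stand against the hydrogen transfer?

Two conventions, and then we walk. For the energies, the level is B3LYP-D3(BJ)/def2-SVP in the gas phase and the energies are given in electronic energy, unless something else is named; a barrier is counted from the complex of the two partners. For the bonds, bond orders are Wiberg bond orders in the IAO basis.

Our first stop is on the reactant side, and what we look at there is H8 between its two neighbours and the gap between the two carbons: 24% into the stretch of the path in which the bonds change, the electronic energy at B3LYP-D3(BJ)/def2-SVP in the gas phase stands at 27.4 kcal/mol above the complex of the two partners; C5-C8 is 2.48 Å long (bond order 0.08), N9-H8 is 1.57 Å long (0.17), C8-H8 is 1.16 Å long (0.76).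

Next we ask for the top. In the calculation, the transition state lies at 37% of the stretch of the path in which the bonds change, and judged by how far the bond changes have come, the transition state is central. The climb to it comes out as a barrier of 41.5 kcal/mol in electronic energy above the complex of the two partners at B3LYP-D3(BJ)/def2-SVP in the gas phase. Single points on the same geometries give a barrier of 47.1 kcal/mol in electronic energy above the complex of the two partners at ωB97M-V/def2-TZVP//B3LYP-D3(BJ)/def2-SVP in the gas phase.

Now the bonds at that top. For the two bonds to hydrogen, at the transition state, C8-H8 and N9-H8 are about equally far along. Against the carbon-carbon bond, at the transition state, C8-H8 is further along than C5-C8, and at the transition state, C5-C8 is less advanced than N9-H8. Is there a resting place anywhere between the hydrogen transfer and the carbon-carbon closure? As computed, the path has a single stage.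

We can also mark where each bond passes its midpoint. For the hydrogen, C8-H8 reaches half of its change at 33% of the stretch of the path in which the bonds change and N9-H8 reaches half of its change at 33% of that stretch. For the carbon pair, C5-C8 reaches half of its change at 48% of that stretch.

What remains is the product side of the path. There we look again at the same three contacts, above all at the distance between C5 and C8, and at what is left of the link between C8 and H8: 75% into the stretch of the path in which the bonds change, the electronic energy at B3LYP-D3(BJ)/def2-SVP in the gas phase stands at 25.2 kcal/mol above the complex of the two partners; C5-C8 is 2.08 Å long (bond order 0.74), N9-H8 is 1.02 Å long (0.85), C8-H8 is 1.94 Å long (0.04).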